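Notes to self on the ring opening of `CN(C)[C:5]12[CH:7]=[CH:2][N:6]1O2` to `CN(C)c1ccno1`. The forecaster could see the two drawn structures, the list of bonds that change, and the method and medium that were asked about. It could see nothing that came out of the calculation: no energy, no distance, no bond order.

What the drawing shows. In the reactant, C5 carries the dimethylamino group and sits in two small rings at once. One ring has three members: C5, the oxygen and N6. The other has four members: C5, N6, C2 and C7. The edge shared by both rings is C5-N6, and this bond breaks. The carbon-oxygen bond and the nitrogen-oxygen bond stay, so the opened product is a five-membered ring running from C5 through the oxygen, N6, C2 and C7 back to C5.

Now the forecast. The forecaster reasoned that the fused small rings make the reactant very high in energy. It expected the five-membered product to be far more stable, so the step should release a great deal of energy. From that the forecaster inferred that the energy maximum should come early on the path, and that C5-N6 would be stretched only somewhat past a normal single bond there. The forecaster argued that C5 would turn somewhat positive while the bond stretches, and that the lone pair of the amino nitrogen could spread into it. It thought N6 would take up the matching negative character without trouble. Both effects were expected to bring the barrier down, so the forecaster guessed a low but real one.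

On to the calculation, geometry before energy. On the course of the path, the path has a single stage. For the breaking bond the calculation gives C5-N6 at 1.48 Å at the reactant end of the path and then C5-N6 at 1.77 Å at the transition state. On this distance: the forecast of 1.95 Å for C5-N6 is 0.18 Å longer than the calculated value.

Next question: how far has the electronic change come at the saddle point? A convention to write down for later: the bond orders are of Wiberg's kind, in the IAO basis and the charges are IAO charges, at B3LYP-D3(BJ)/def2-SVP. The calculation gives a bond order of 0.47 for C5-N6 at the transition state. The other ring bonds on the list show a bond order of 0.95 for C5-C7, a bond order of 1.78 for C2-C7 and a bond order of 1.12 for C2-N6. As a measure of progress, C5-N6 stands at 51% of its change in bond order. On the position of the saddle point: the blind forecast that the transition state would be early does not hold: this is a central transition state.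

Charges, for my own bookkeeping, always as pairs. C5 carries 0.41 e on C5 at the reactant end of the path and 0.43 e on C5 at the transition state. N6 carries -0.20 e on N6 at the reactant end of the path and -0.31 e on N6 at the transition state.

Finally the energies. Convention, noted once: what follows is electronic energy at ωB97M-V/def2-TZVP on geometries from B3LYP-D3(BJ)/def2-SVP in the gas phase wherever nothing else is named, with each barrier counted from the minimum at the reactant end of the path. For the whole step the calculation gives a reaction energy of -69.8 kcal/mol in electronic energy between the minima at the two ends of the path at ωB97M-V/def2-TZVP//B3LYP-D3(BJ)/def2-SVP in the gas phase. For the climb I keep two other methods on record, and one of them gives a barrier of 5.8 kcal/mol in electronic energy above the minimum at the reactant end of the path at B3LYP-D3(BJ)/def2-SVP in the gas phase. The other gives a barrier of 7.6 kcal/mol in electronic energy above the minimum at the reactant end of the path at M06-2X/def2-TZVP//B3LYP-D3(BJ)/def2-SVP in the gas phase. The reference calculation gives a barrier of 7.3 kcal/mol in electronic energy above the minimum at the reactant end of the path at ωB97M-V/def2-TZVP//B3LYP-D3(BJ)/def2-SVP in the gas phase. On the barrier: the blind forecast of 12.0 kcal/mol for the barrier in electronic energy above the minimum at the reactant end of the path at ωB97M-V/def2-TZVP//B3LYP-D3(BJ)/def2-SVP in the gas phase lies 4.7 kcal/mol over the calculated value.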